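Seeing `C/[C:2]([CH3:5])=[C:4](\c1cc(F)cc(F)c1)[CH:1]=[O:8]>>C[C:2](=[CH2:5])/[C:4](c1cc(F)cc(F)c1)=[CH:1]\[OH:8]`, the forecaster thought at once of the methyl carbon-hydrogen bond that would have to break, mistaking it for a strong unactivated bond when it is in fact allylic.

Let us pause on that thought and read the drawing together, atom by atom, so that everyone at the board has the same molecule in view. On the left stands `C[C:2]([CH3:5])=[C:4]([CH:1]=[O:8])c1cc(F)cc(F)c1`. C4 bears a phenyl ring with two fluorine atoms and also the carbonyl carbon C1, which is double-bonded to O8. C4 is double-bonded to C2, and C2 carries two methyl groups. One of these is the labelled one, with carbon C5 and hydrogen H5; the other has no label and keeps all its bonds. On the right stands `[CH2:5]=[C:2](C)/[C:4](=[CH:1]\[OH:8])c1cc(F)cc(F)c1`. There the former H5 sits on O8, and C5 is a methylene end double-bonded to C2.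

So H5-C5 breaks and H5-O8 forms. C5-C2 rises to a double bond, and C4-C1 rises to a double bond. C2-C4 drops to a single bond, and C1-O8 drops to a single bond. In the drawing, the phenyl ring and its fluorine atoms stay as they are.

The step drawn here, read from left to right, is a [1,5] sigmatropic shift of hydrogen from a methyl group, cis to the carbonyl group, to the oxygen of an enone or enal, giving a dienol.

Now back to the forecaster. The forecaster pictured a cyclic array that would have to pucker to bring the hydrogen over the oxygen. The forecaster reasoned that these two demands would make up the barrier. The forecaster judged that the dienol would be less stable than the enal, and it concluded that the step would run uphill. The forecaster argued that the transition state should then look like the product. The forecaster pictured the carbon-hydrogen bond well stretched and the oxygen-hydrogen bond already fairly short. The forecaster concluded that the transition state would be late. The forecaster guessed one figure for the barrier and one length each for H5-C5 and H5-O8.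

With those commitments on the board, we open the calculation. One convention covers what comes next: the setting, unless another is named: electronic energy, ωB97X-D/def2-TZVP//B3LYP-D3(BJ)/def2-SVP, the gas phase, with a barrier measured from the reactant at its lowest located minimum. The calculation locates a saddle point between our two structures, with a single imaginary frequency of 1734i cm-1. Of the stretching of the two forming and breaking bonds in the imaginary mode, H5-O8 makes up 54%.

How high is that saddle point? On the geometries optimised at B3LYP-D3(BJ)/def2-SVP, the saddle point's and those of the minima on both sides, the barrier in electronic energy above the reactant at its lowest located minimum in the gas phase comes to 25.2 kcal/mol at B3LYP-D3(BJ)/def2-SVP, 28.2 kcal/mol at M06-2X/6-311+G(d,p), 23.5 kcal/mol at PBE0-D3(BJ)/def2-SVP, 28.9 kcal/mol at ωB97X-D/6-311+G(d,p) and 28.5 kcal/mol at ωB97X-D/def2-TZVP. The blind forecast of 35.0 kcal/mol for the barrier in electronic energy above the reactant at its lowest located minimum at ωB97X-D/def2-TZVP//B3LYP-D3(BJ)/def2-SVP in the gas phase was 6.5 kcal/mol too high.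

The far side of the pass brings us to the dienol, with a reaction energy of 7.3 kcal/mol at ωB97X-D/def2-TZVP//B3LYP-D3(BJ)/def2-SVP in the gas phase, in electronic energy, between the reactant and the product, each at its lowest located minimum. We can also ask what a continuum around the molecule does to the climb. The barrier, counted from the reactant at its lowest located minimum, moves by 0.6 kcal/mol on the way from the gas phase into the SMD (solvation model based on density) continuum model of acetonitrile, at B3LYP-D3(BJ)/def2-SVP, in electronic energy: the two values count as about the same. The barrier, counted from the reactant at its lowest located minimum, moves by 0.5 kcal/mol on the way from the gas phase into the SMD (solvation model based on density) continuum model of toluene, at B3LYP-D3(BJ)/def2-SVP, in electronic energy: the two values count as about the same.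

Now the geometry, starting from the methyl group of the drawing, where the calculation has H5-C5 measuring 1.10 Å at the reactant end of the path. The optimised saddle point has H5-C5 measuring 1.38 Å at the transition state; the forecast of 1.42 Å for H5-C5 was 0.04 Å too long, which counts as a hit. On the oxygen side we read H5-O8 measuring 1.25 Å; the forecast of 1.22 Å for H5-O8 was 0.03 Å too short, which counts as a hit. The dienol carries H5-O8 measuring 0.97 Å at the product end of the path.

For the electrons we need a yardstick: charges are IAO charges and bond orders are Wiberg bond orders in the IAO basis, at B3LYP-D3(BJ)/def2-SVP. We take the atoms one at a time. H5 shows a charge of 0.16 e on H5 at the reactant end of the path and a charge of 0.27 e on H5 at the transition state. C5 shows a charge of -0.39 e on C5 at the reactant end of the path and a charge of -0.45 e on C5 at the transition state. O8 shows a charge of -0.40 e on O8 at the reactant end of the path and a charge of -0.41 e on O8 at the transition state.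

Along the backbone, the structure has a C5-C2 bond order of 1.39 and a C4-C1 bond order of 1.36. Across from these stand a C2-C4 bond order of 1.30 and a C1-O8 bond order of 1.45. Around the travelling hydrogen we find an H5-C5 bond order of 0.43 and an H5-O8 bond order of 0.41.

How far has each of those two bonds come? H5-C5 has made 55% of its change in bond order, and H5-O8 has made 50% of its change in bond order. On average the two forming and breaking bonds stand at 53% of their change in bond order, with a synchronicity of 0.96 at the transition state. At the transition state, H5-C5 and H5-O8 are about equally far along, and along the path the bonds change in one stage. As to where the transition state stands on the path, the blind forecast that the transition state would be late does not hold: the transition state is central.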